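Which groups sit on the atoms that react? The reaction as drawn holds the answer: `C[C:4](C)=[N+:7]=[N-:5].C/[CH:6]=[CH:2]/C1CCC1>>C[C:4]1(C)[N:7]=[N:5][C@@H:6](C)[C@@H:2]1C1CCC1`. In the left-hand molecule C4 bears two methyl groups and is joined to N7, and N7 is joined to the terminal N5. On the alkene C6 bears a methyl group and C2 bears a cyclobutyl ring. C4-C2 forms and N5-C6 forms, while C2-C6 drops to a single bond and C4-N7 drops to a single bond. The product holds a ring of five atoms. As drawn, from left to right, this step is a 1,3-dipolar cycloaddition of a diazo compound to an alkene.

What could be foreseen from this alone? The forecaster reasoned that the two methyl groups would make the dipole a reasonable nucleophilic partner, but that they would also exact a price at C4. The forecaster expected no strong electronic bias from an alkene with only alkyl substituents. The forecaster judged an internal alkene to be a sluggish partner. The forecaster reasoned that the reaction should release energy, with two pi bonds traded for two new sigma bonds. It reasoned that the diazo compound would lose its high-energy dipolar character. The forecaster expected the quaternary C4 and the cyclobutyl group beside it to trim that release.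

How high is the climb? A height means nothing until its terms are fixed: unless something else is named, an energy here is an electronic energy at ωB97M-V/def2-TZVP on geometries from B3LYP-D3(BJ)/def2-SVP in the gas phase and a barrier is counted from the separated molecules. On those terms the calculation arrives at a barrier that comes to 15.3 kcal/mol in electronic energy above the separated molecules at ωB97M-V/def2-TZVP//B3LYP-D3(BJ)/def2-SVP in the gas phase. The blind forecast of 19.0 kcal/mol for the barrier in electronic energy above the separated molecules at ωB97M-V/def2-TZVP//B3LYP-D3(BJ)/def2-SVP in the gas phase proved 3.7 kcal/mol too high.

Is that the one number to quote? Zero-point energy comes in next, with a barrier that comes to 16.5 kcal/mol in electronic energy with zero-point energy above the separated molecules at ωB97M-V/def2-TZVP//B3LYP-D3(BJ)/def2-SVP in the gas phase. Enthalpy is the following kind, and here the saddle point stands at a barrier that comes to 15.8 kcal/mol in enthalpy above the separated molecules at ωB97M-V/def2-TZVP//B3LYP-D3(BJ)/def2-SVP in the gas phase. A sceptic must then ask about free energy, and the first figure is a barrier that comes to 29.5 kcal/mol in free energy (harmonic, 1 atm) above the separated molecules at ωB97M-V/def2-TZVP//B3LYP-D3(BJ)/def2-SVP in the gas phase. The standard state is a further choice, and the same treatment then yields a barrier that comes to 27.6 kcal/mol in free energy (harmonic, 1 M) above the separated molecules at ωB97M-V/def2-TZVP//B3LYP-D3(BJ)/def2-SVP in the gas phase.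

What of the soft vibrations? The treatment of low modes after Grimme gives each vibration an entropy between that of a harmonic oscillator and that of a free rotor, the softer vibrations lying closer to the rotor, while zero-point energy and enthalpy stay harmonic. This treatment brings a barrier that comes to 30.1 kcal/mol in free energy (low modes after Grimme, 1 atm) above the separated molecules at ωB97M-V/def2-TZVP//B3LYP-D3(BJ)/def2-SVP in the gas phase. With the other standard state the calculation reaches a barrier that comes to 28.2 kcal/mol in free energy (low modes after Grimme, 1 M) above the separated molecules at ωB97M-V/def2-TZVP//B3LYP-D3(BJ)/def2-SVP in the gas phase.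

Does the height depend on the method applied to the same structures? Keeping the structures of the saddle point and of the minima on both sides as B3LYP-D3(BJ)/def2-SVP gave them, the barrier in electronic energy above the separated molecules in the gas phase is 12.1 kcal/mol at B3LYP-D3(BJ)/def2-SVP, 21.4 kcal/mol at B3LYP/6-31G(d), 14.6 kcal/mol at B3LYP-D3(BJ)/def2-TZVP, 13.8 kcal/mol at PBE0-D3(BJ)/def2-TZVP and 15.3 kcal/mol at ωB97M-V/def2-TZVP. Each departure can also be stated against the level that supplied the geometries. Taken in turn, from B3LYP-D3(BJ)/def2-SVP to B3LYP/6-31G(d)//B3LYP-D3(BJ)/def2-SVP the barrier, counted from the separated molecules, rises by 9.3 kcal/mol; both barriers are in electronic energy in the gas phase. Next, from B3LYP-D3(BJ)/def2-SVP to B3LYP-D3(BJ)/def2-TZVP//B3LYP-D3(BJ)/def2-SVP the barrier, counted from the separated molecules, rises by 2.5 kcal/mol; both barriers are in electronic energy in the gas phase. Then, from B3LYP-D3(BJ)/def2-SVP to PBE0-D3(BJ)/def2-TZVP//B3LYP-D3(BJ)/def2-SVP the barrier, counted from the separated molecules, rises by 1.7 kcal/mol; both barriers are in electronic energy in the gas phase.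

And a continuum around the molecules? Going from the gas phase to a conductor-like polarizable continuum model of acetonitrile at B3LYP-D3(BJ)/def2-SVP, in electronic energy, moves the barrier, counted from the separated molecules, by 0.9 kcal/mol: the two values count as about the same. In a second medium, going from the gas phase to a conductor-like polarizable continuum model of toluene at B3LYP-D3(BJ)/def2-SVP, in electronic energy, moves the barrier, counted from the separated molecules, by 0.6 kcal/mol: the two values count as about the same. With another model of that medium, going from the gas phase to the SMD (solvation model based on density) continuum model of toluene at B3LYP-D3(BJ)/def2-SVP, in electronic energy, raises the barrier, counted from the separated molecules, by 1.2 kcal/mol.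

Where does the step lead? The path shows a -30.0 kcal/mol reaction energy in electronic energy between the minima at the two ends of the path at B3LYP-D3(BJ)/def2-SVP in the gas phase. The step has a -39.0 kcal/mol reaction energy in electronic energy between the minima at the two ends of the path at ωB97M-V/def2-TZVP//B3LYP-D3(BJ)/def2-SVP in the gas phase. The calculation reaches a -43.6 kcal/mol reaction energy in electronic energy between the separate, relaxed molecules of the two sides at ωB97M-V/def2-TZVP//B3LYP-D3(BJ)/def2-SVP in the gas phase. The blind forecast of -35.0 kcal/mol for the reaction energy in electronic energy between the separate, relaxed molecules of the two sides at ωB97M-V/def2-TZVP//B3LYP-D3(BJ)/def2-SVP in the gas phase proved 8.6 kcal/mol too high.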